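In the reaction as drawn, `COC(=O)C[NH+:4](CC(=O)OC)[BH3-:7].[CH2:9]=[O:8]>>COC(=O)C[N:4](CC(=O)OC)[BH2:7].[CH3:9][OH:8]`, the groups at the reacting atoms can be read off directly. N4 carries two identical substituents, each a methylene group bound to the carbonyl carbon of a methyl ester, and besides these it carries H4 and B7. The ester groups thus stand one methylene group away from N4, and none of their atoms bears a label. B7 carries H7 and two other hydrogens, and its only remaining neighbour is N4. The formal charges of this molecule stand on that pair of atoms: plus on N4, minus on B7. The second molecule, `[CH2:9]=[O:8]`, is formaldehyde: C9 bears two hydrogens and is joined to O8 by a double bond, and O8 has no other neighbour. No substituent other than hydrogen sits on either of these two atoms.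

The step drawn here, read from left to right, is a transfer of two hydrogens from an amine borane to a carbonyl group.

The two hydrogens that change places are H7 and H4, and they start on neighbouring atoms, H7 on B7 and H4 on N4. Their destinations are neighbours as well: H7 goes to the carbon C9, and H4 goes to the oxygen O8. Two bonds form, H7-C9 and H4-O8, and two break, B7-H7 and H4-N4, all in the same step. C9-O8 drops to a single bond, and the right-hand side of the reaction shows the result of that change in `[CH3:9][OH:8]`, methanol, where C9 carries three hydrogens, one of them the former H7, and O8 carries the former H4. The other product, `[BH2:7][N:4](CC(=O)OC)CC(=O)OC`, keeps both ester-bearing substituents on N4, and its B7 keeps the two hydrogens that took no part. B7-N4 is drawn as a single line on both sides of the reaction. Neither product bears a formal charge as drawn. The other hydrogens of the step stay on the atoms where they began. The drawing gives the two ends of the step and the four bonds that must change between them. How far have those four bonds come at the saddle point, and where does that place this step among others of its class?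

At B3LYP-D3(BJ)/def2-SVP in the gas phase: electronic energies, counted from the complex of the two partners; a bond's progress is the share made of its change in Wiberg bond order between the path's two ends. This step's barrier is 8.9 kcal/mol and its reaction energy -25.2 kcal/mol. The saddle point has H4-O8 at 1.38 Å (bond order 0.28), H7-C9 at 1.41 Å (bond order 0.41), H4-N4 at 1.13 Å (bond order 0.60) and B7-H7 at 1.37 Å (bond order 0.53). On the mean the four forming and breaking bonds have come 36% of their way at the saddle point; the 97 steps of its class computed alike show a median of 38%, eight of ten between 35% and 41%: this step lies at the lower edge of that span, within a point of its end. These steps split at their median reaction energy, -15.3 kcal/mol: the more downhill half has its saddle points at a median of 38%, the other half at 39%: within a point of each other: in this class the two halves do not part; this step is of the more downhill half. Its class beside two others computed alike, in the order of their median reaction energies; each gives that median and the median of how far the bonds have come at the saddle points: a 1,3-dipolar cycloaddition of a nitrile imine to an alkene, 273 steps: -56.0 kcal/mol, 23%; this step's class, 97 steps: -15.3 kcal/mol, 38%; a Diels-Alder reaction of an azine with an alkene, 210 steps: -7.0 kcal/mol, 42%. On a next step of this step's class allow for 3 points to either side of the class's median: eight of ten or more of its steps lie within that. At the more reliable ωB97M-V/def2-TZVP the median reaction energy for the Diels-Alder reaction of an azine with an alkene would be about -13 kcal/mol in place of -7.0 kcal/mol.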